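The question is how high the barrier of the step `C[C:7](=[O:1])/[CH:2]=[CH:5]/C(F)(F)F.CO/[CH:8]=[CH:4]\C>>CO[C@H:8]1[O:1][C:7](C)=[CH:2][C@@H:5](C(F)(F)F)[C@H:4]1C` stands, and what number that barrier takes at other levels of theory and in other media.

In `C[C:7](=[O:1])/[CH:2]=[CH:5]/C(F)(F)F`, C7 carries a methyl group and the carbonyl oxygen O1, and C5 carries a trifluoromethyl group. In `C/[CH:4]=[CH:8]\OC`, C8 carries a methoxy group and C4 a methyl group, and these two groups stand cis across the double bond. The bonds C5-C4 and O1-C8 form. The ring so closed has six atoms: O1, C7, C2, C5, C4 and C8. As drawn, C2-C7 rises to a double bond, while C7-O1, C5-C2 and C4-C8 each drop to a single bond.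

As drawn, from left to right, this step is a hetero-Diels-Alder reaction of a heterodiene with an alkene.

The forecaster reasoned that the trifluoromethyl group would make the enone poor in electrons and that the methoxy group would push density onto C4. The forecaster pictured the two molecules as a polar match. The forecaster expected a cost from the methyl group on C4 and from the cis geometry of the enol ether. A further cost should come from the approach to the trifluoromethyl group. The forecaster concluded that the barrier should stay above that of an unsubstituted enol ether. The forecaster reasoned that turning two pi bonds into two sigma bonds and a ring would release energy. It reasoned that the new bond to oxygen and the lost carbonyl pi bond, a strong one, would temper the gain. The forecaster judged that such a step would release less than an all-carbon one.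

Now the number. The level is ωB97M-V/def2-TZVP//B3LYP-D3(BJ)/def2-SVP in the gas phase, the energies are given in electronic energy and a barrier is counted from the separated molecules, unless something else is named. The transition state is endo, and its reacting atoms form a ring of six. The calculation places it at a 15.4 kcal/mol barrier above the separated molecules, in electronic energy at ωB97M-V/def2-TZVP//B3LYP-D3(BJ)/def2-SVP in the gas phase. The blind forecast of 17.0 kcal/mol for the barrier in electronic energy above the separated molecules at ωB97M-V/def2-TZVP//B3LYP-D3(BJ)/def2-SVP in the gas phase came out 1.6 kcal/mol too high, which counts as a hit.

The same structures can go through other levels. With the saddle point and the minima on both sides kept as optimised at B3LYP-D3(BJ)/def2-SVP, the barrier in electronic energy above the separated molecules in the gas phase comes to 7.1 kcal/mol at B3LYP-D3(BJ)/def2-SVP, 12.3 kcal/mol at M06-2X/6-311+G(d,p), 14.8 kcal/mol at M06-2X/def2-TZVP, 10.9 kcal/mol at PBE0-D3(BJ)/def2-TZVP and 15.4 kcal/mol at ωB97M-V/def2-TZVP. Each of these has its own distance from the level of the geometry. For the first comparison, in electronic energy in the gas phase, the change from B3LYP-D3(BJ)/def2-SVP to M06-2X/6-311+G(d,p)//B3LYP-D3(BJ)/def2-SVP raises the barrier, counted from the separated molecules, by 5.2 kcal/mol. Next, in electronic energy in the gas phase, the change from B3LYP-D3(BJ)/def2-SVP to M06-2X/def2-TZVP//B3LYP-D3(BJ)/def2-SVP raises the barrier, counted from the separated molecules, by 7.7 kcal/mol. Third in this series, in electronic energy in the gas phase, the change from B3LYP-D3(BJ)/def2-SVP to PBE0-D3(BJ)/def2-TZVP//B3LYP-D3(BJ)/def2-SVP raises the barrier, counted from the separated molecules, by 3.8 kcal/mol.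

The medium comes last. For the first solvent, going from the gas phase to a conductor-like polarizable continuum model of acetonitrile at B3LYP-D3(BJ)/def2-SVP, in electronic energy, raises the barrier, counted from the separated molecules, by 1.4 kcal/mol. With the second model of that solvent, going from the gas phase to the SMD (solvation model based on density) continuum model of acetonitrile at B3LYP-D3(BJ)/def2-SVP, in electronic energy, raises the barrier, counted from the separated molecules, by 1.7 kcal/mol. In the other solvent, going from the gas phase to a conductor-like polarizable continuum model of toluene at B3LYP-D3(BJ)/def2-SVP, in electronic energy, moves the barrier, counted from the separated molecules, by 0.8 kcal/mol: the two values count as about the same. With its second model, going from the gas phase to the SMD (solvation model based on density) continuum model of toluene at B3LYP-D3(BJ)/def2-SVP, in electronic energy, raises the barrier, counted from the separated molecules, by 1.6 kcal/mol.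

Where does the step lead? The path reaches a reaction energy of -30.6 kcal/mol between the minima at the two ends of the path, in electronic energy at ωB97M-V/def2-TZVP//B3LYP-D3(BJ)/def2-SVP in the gas phase. The same two minima give a reaction energy of -27.3 kcal/mol between the minima at the two ends of the path, in electronic energy at B3LYP-D3(BJ)/def2-SVP in the gas phase. The separate molecules give a reaction energy of -37.9 kcal/mol between the separate, relaxed molecules of the two sides, in electronic energy at ωB97M-V/def2-TZVP//B3LYP-D3(BJ)/def2-SVP in the gas phase. The blind forecast of -21.0 kcal/mol for the reaction energy in electronic energy between the separate, relaxed molecules of the two sides at ωB97M-V/def2-TZVP//B3LYP-D3(BJ)/def2-SVP in the gas phase came out 16.9 kcal/mol too high.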